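Student: How high is the barrier when a methyl radical adds to this ring, and how long is the new bond at the transition state?

Tutor: Let us begin with what the forecaster could see, and what not. It was given the structures, the bonds that change, the level and the medium. What it could not see was any number of the calculation. Here is the reaction: `c1cc2C[C@H](C[C@@H]([c:1]3ccc[c:2](OC)[cH:6]3)Nc2cc1)O.[CH3:7]>>[C@@H]1(O)Cc2c(N[C@@H](C1)[C:1]1=CC=C[C:2](OC)[C@H:6]1[CH3:7])cccc2`. Read the substrate first. The methoxy group stands on C2, the nitrogen-containing ring stands on C1, and C6 is the ring carbon between them. The methyl carbon is C7. One bond forms, C6-C7. In the drawn product C6 carries the methyl group and a hydrogen, C2 carries the unpaired electron, and C1-C6 and C2-C6 are each drawn as single bonds.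

The change drawn is an attack of a small carbon radical at a carbon of a six-membered aromatic ring.

Now follow the forecaster's thinking. The forecaster reasoned that the ring should lose its stabilisation before the new bond paid it back. That loss should give a real electronic barrier even in an exothermic step. The forecaster reasoned that attack at C6 would place the unpaired electron mainly on C1, C2 and the carbon para to C6. It expected some stabilisation from the methoxy and alkyl groups on those positions. The flanked position should cost a small penalty. The forecaster expected these effects to nearly cancel, leaving an electronic barrier close to that of an unactivated benzene ring. The forecaster reasoned that free energy would add an entropic penalty because two species become one. The forecaster reasoned that an exothermic step should have an early transition state with a long forming bond.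

Now to the calculation. The scale is gas-phase free energy (low modes after Grimme, 298 K, 1 atm), from the isolated molecules. OrbMol v2 (a neural network potential) gave the energies and coordinates.

For the step as a whole, the calculation yields a reaction energy that comes to -2.0 kcal/mol between the isolated, relaxed molecules of the two sides. Addition of the methyl radical at C6 has a barrier that comes to 19.0 kcal/mol. The blind forecast of 18.5 kcal/mol for the barrier came out 0.5 kcal/mol too low. The barrier is that of a single starting conformer.

Let us look at the geometry. The reactant shows C2-C6 measuring 1.39 Å at the reactant end and C1-C6 measuring 1.39 Å at the path's reactant end. The product shows C2-C6 at 1.50 Å at the path's end, C1-C6 measuring 1.51 Å at the path's product end and C6-C7 measuring 1.55 Å at the product end. The ring at the transition state shows C2-C6 measuring 1.42 Å in the transition structure and C1-C6 measuring 1.42 Å in the transition state. The new bond in that same structure shows a C6-C7 length of 2.15 Å at the saddle. The guess of 2.28 Å for C6-C7 came out 0.13 Å too long. The potential was fitted to ωB97M-V with def2-TZVPD. One shift fitted to DFT on like steps raised the energy of the separated reactants by four tenths of a kcal/mol.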